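`CO[C@@H]1[C@@H](C)[C@:1]2(C)[N:2]=[CH:5][C@H:8]1[N:3]=[N:9]2`

Start with the bonds to be made and broken, which you read from the labels C1, N2, C5, C8, N3 and N9 in this drawing: `CO[C@@H]1[C@@H](C)[C@:1]2(C)[N:2]=[CH:5][C@H:8]1[N:3]=[N:9]2>>CO[C@@H]1[C@@H](C)[C:1](C)=[N:2][CH:5]=[CH:8]1.[N:3]#[N:9]`. The step drawn here, read from left to right, is a retro-Diels-Alder loss of dinitrogen from the bicyclic adduct of an azine and an alkene.

What is the molecule on the left? It is a bicycle with C1 and C8 as its bridgeheads, and three bridges of two atoms each run between them. One bridge is N2 and C5, joined by a double bond; one is N9 and N3, also joined by a double bond; the third is a pair of saturated carbons. What sits at the reacting atoms? C1 bears a methyl group and no hydrogen, while C5 and C8 bear one hydrogen each. The neighbour of C1 in the third bridge carries a methyl group, and the neighbour of C8 carries a methoxy group.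

Which bonds are gone on the right? C1-N9 breaks and N3-C8 breaks, so N9 and N3 leave as one molecule, dinitrogen. What is new? N9-N3 rises to a triple bond. C1-N2 rises to a double bond, C5-N2 drops to a single bond, and C8-C5 rises to a double bond. The other product is a six-membered ring of five carbons and one nitrogen, N2.

Both levels are run on one set of geometries, from B3LYP-D3(BJ)/def2-SVP; by reaction energy is meant the difference between the separate, relaxed molecules of the two sides; electronic energies in the gas phase are used throughout. This step's reaction energy is -31.6 kcal/mol at B3LYP-D3(BJ)/def2-SVP and -35.0 kcal/mol at ωB97M-V/def2-TZVP; that is a shift of -3.4 kcal/mol. Over 538 counted steps of this class, the median shift is -3.1 kcal/mol and eight of ten fall between -3.6 kcal/mol and -2.4 kcal/mol; this step, one of those counted, lies inside that span. For a further step in this class, its reaction energy at B3LYP-D3(BJ)/def2-SVP less 3.1 kcal/mol stands for the one at ωB97M-V/def2-TZVP, usually to within 0.7 kcal/mol, as far as that span reaches from the median; the margin is on the shift between the two levels alone, not on how accurate either level is. For this step the rule yields -31.6 kcal/mol less 3.1 kcal/mol, that is -34.7 kcal/mol, where ωB97M-V/def2-TZVP gives -35.0 kcal/mol, a gap of 0.3 kcal/mol, inside the margin.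

How often such an estimate holds was counted on some computed cases of the class; for further cases it may hold less often.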